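In `Cl[C:7]#[N+:9][O-:2].FC(F)(F)Oc1ccc([C:6]#[N:3])cc1>>FC(F)(F)Oc1ccc(-[c:6]2[o:2][n:9][c:7](Cl)[n:3]2)cc1` two bonds have to be made, C7-N3 and O2-C6, and none has to be broken outright: N9-O2, C7-N9 and N3-C6 all remain links between the same atoms. The step drawn here, read from left to right, is a 1,3-dipolar cycloaddition of a nitrile oxide to a nitrile.

What does the nitrile oxide bring? `Cl[C:7]#[N+:9][O-:2]` is an open chain of four atoms. A chlorine atom sits on C7, C7 is triply bonded to N9, and N9 is singly bonded to O2. N9 carries the formal positive charge and O2 the formal negative charge.

What does the nitrile bring? In `FC(F)(F)Oc1ccc([C:6]#[N:3])cc1` C6 is triply bonded to N3, and N3 has nothing else attached to it. The remaining bond of C6 goes to a benzene ring. Opposite C6 on that ring stands a trifluoromethoxy group, joined through its oxygen. This molecule carries no formal charge.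

Which ends meet? C7 of the nitrile oxide bonds to N3 of the nitrile, and O2 bonds to C6. At the saddle point the reacting atoms C7, N9, O2, C6 and N3 form a ring of five atoms.

What is new in the product? `FC(F)(F)Oc1ccc(-[c:6]2[o:2][n:9][c:7](Cl)[n:3]2)cc1` holds a new five-membered ring of two carbons, two nitrogens and one oxygen, closed by C7-N3 and O2-C6. C7 still bears its chlorine, C6 bears the benzene ring, and the formal charges on N9 and O2 are gone.

What stays untouched? The benzene ring and the trifluoromethoxy group appear unchanged on both sides of the reaction.

Geometries from B3LYP-D3(BJ)/def2-SVP; on them electronic energies in the gas phase, barriers from the separated molecules. From B3LYP-D3(BJ)/def2-SVP to ωB97M-V/def2-TZVP this step's barrier goes from 6.5 kcal/mol to 10.2 kcal/mol: by +3.7 kcal/mol. That move has a median of +3.8 kcal/mol in its class (63 steps computed alike) and runs from +3.1 kcal/mol to +4.5 kcal/mol in eight of ten: this step lies inside that span. In eight of ten or more of these steps the class's median, added to the barrier at B3LYP-D3(BJ)/def2-SVP, gave the barrier at ωB97M-V/def2-TZVP to within 0.7 kcal/mol: on a next step of the class computed alike allow for that much. On this step itself 6.5 kcal/mol with the median added gives 10.3 kcal/mol, 0.1 kcal/mol from the 10.2 kcal/mol at ωB97M-V/def2-TZVP: within that allowance; taken as it is, the barrier at B3LYP-D3(BJ)/def2-SVP misses that at ωB97M-V/def2-TZVP by 3.7 kcal/mol; this step is one of the 63 steps counted.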